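The ring in which the bonds change has five atoms, and the reaction as drawn carries their labels: `CC(C)/[CH:7]=[S+:6]/[O-:1].CCCC[C:3]#[CH:4]>>CCCC[C:3]1=[CH:4][O:1][S:6][C@H:7]1C(C)C`. As drawn, from left to right, this step is a 1,3-dipolar cycloaddition of a sulfine (a thiocarbonyl oxide) to an alkyne.

Three of the ring atoms come from the sulfine. C7 carries a hydrogen and the isopropyl group and is drawn with a double bond to S6. S6 bears the formal positive charge and is joined by a single bond to O1, which bears the formal negative charge. The other two ring atoms, C3 and C4, come from the alkyne, where a triple bond joins them. C3 carries the butyl chain, and C4 carries the hydrogen at the open end of the alkyne.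

Two bonds form: C7-C3 joins the carbon of the sulfine to the alkyne carbon with the butyl chain, and O1-C4 joins the oxygen to the alkyne carbon with the hydrogen. C7-S6 drops to a single bond. In the drawn product, C3-C4 stands as a double bond, and S6-O1 is a single bond, as it is in the sulfine. The chain of C7, S6 and O1 is joined at both ends to the pair C3 and C4, so a ring closes, and no atom keeps a formal charge.

Barriers are counted from the complex of the two partners; unless something else is named they are given in electronic energy, in the gas phase, at B3LYP-D3(BJ)/def2-SVP. The bond orders are of Wiberg's kind, in the IAO basis and the charges are IAO charges. How long are C7-C3 and O1-C4 near the start of the stretch in which the bonds change? In the calculation, 2% into the stretch of the path in which the bonds change, the electronic energy at B3LYP-D3(BJ)/def2-SVP in the gas phase stands at 11.2 kcal/mol above the complex of the two partners; C7-C3 is 2.63 Å long (bond order 0.07), O1-C4 is 2.48 Å long (0.07).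

How high is the barrier for closing the ring of C7, S6, O1, C4 and C3? The climb comes out as a barrier in electronic energy above the complex of the two partners at B3LYP-D3(BJ)/def2-SVP in the gas phase that comes to 19.4 kcal/mol. Beside it stands a barrier in electronic energy above the complex of the two partners at ωB97M-V/def2-TZVP//B3LYP-D3(BJ)/def2-SVP in the gas phase that comes to 26.8 kcal/mol.

Where does the transition state lie on the stretch in which the bonds change? The transition state lies at 38% of the stretch of the path in which the bonds change. Judged by how far the bond changes have come, the transition state is early.

Two new bonds share this ring, C7-C3 at the carbon end of the sulfine and O1-C4 at its oxygen end. Do they change together or one after the other? Along the path C7-C3 and O1-C4 change together. C7-C3 and O1-C4 are about equally far along at the transition state. The path has a single stage.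

Back to C7-C3 and O1-C4: how long are they further along the stretch, and what is the energy there? On the computed path, 76% into the stretch of the path in which the bonds change, the electronic energy at B3LYP-D3(BJ)/def2-SVP in the gas phase stands at 9.1 kcal/mol below the complex of the two partners; C7-C3 is 1.86 Å long (bond order 0.83), O1-C4 is 1.68 Å long (0.84). At 76% of that stretch the path is not yet at its end: the energy there lies 48.1 kcal/mol above the minimum at the product end of the path. The calculation gives a reaction energy of -57.2 kcal/mol in electronic energy between the minima at the two ends of the path at B3LYP-D3(BJ)/def2-SVP in the gas phase. Oxidised sulfur needs a larger basis than def2-SVP. On the same geometries the more reliable ωB97M-V/def2-TZVP gives this step a reaction energy of -47.2 kcal/mol.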